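The forecaster could see the drawn structures, the bonds that change, the level and the medium, and it could see no number of the calculation. The step on the page is `C(C(=O)SC)#CC(C)([N:2]1Cc2c(cccc2)C1)C.[Cl:4][CH2:9]C(NC)=O>>c12ccccc2C[N+:2](C(C)(C#CC(=O)SC)C)(C1)[CH2:9]C(NC)=O.[Cl-:4]`. N2-C9 forms and C9-Cl4 breaks. In the product N2 carries a formal positive charge and chlorine stands alone as chloride. The step is an SN2 attack on an alkyl halide by a tertiary amine.

What barrier could be reasoned out from these drawings? The forecaster reasoned that two neutral molecules give a cation and an anion, and that this separation of charge would cost energy. It expected the amide carbonyl beside C9 to ease the displacement. It thought the amide hydrogen could turn toward the leaving chloride and lower the energy further. The forecaster expected the two methyl groups on the carbon next to N2 to obstruct the approach. It argued that the alkynyl thioester would weaken the nitrogen as a nucleophile. It reasoned that joining two molecules into one at standard pressure would add free energy to the electronic barrier.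

What should the transition state look like? The forecaster expected the departing chloride to stand clearly stretched from C9. It thought the obstructed approach should keep N2-C9 fairly long.

How high does the barrier stand? The origin of both energies and geometries is OrbMol v2, which is a neural network potential. The zero is the isolated molecules, with gas-phase free energy (298 K, 1 atm, Grimme's treatment of low modes), if nothing else is said. For this step the computation finds a 38.7 kcal/mol barrier. The blind guess of 37.0 kcal/mol for the barrier lies 1.7 kcal/mol under the calculated value. The path began from a single starting conformer.

What do the two changing bonds look like at the transition state? GFN2-xTB supplied both the charges and the Wiberg bond orders. The computed structure carries an N2-C9 bond order of 0.41 at the transition state and a C9-Cl4 bond order of 0.45.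

Now the forming bond. The calculation places N2-C9 at 1.50 Å at the product end of the path and N2-C9 at 2.00 Å at the transition state. The forecast of 2.02 Å for N2-C9 is 0.02 Å longer than the calculated value.

One bond remains, the one to chlorine. The computed structures have C9-Cl4 measuring 1.79 Å at the start of the path and C9-Cl4 at 2.36 Å at the transition state. The guess of 2.40 Å for C9-Cl4 is 0.04 Å longer than the calculated value. The potential was fitted to ωB97M-V/def2-TZVPD.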